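`C/[CH:1]=[CH:9]\[CH:8]=[O:7].CCO[CH:6]=[CH2:4]`

How high is the barrier of this reaction, and which number do I quote?

Look first at the ring of six reacting atoms, C1, C9, C8, O7, C6 and C4, in `C/[CH:1]=[CH:9]\[CH:8]=[O:7].CCO[CH:6]=[CH2:4]>>CCO[C@H:6]1[O:7][CH:8]=[CH:9][C@H:1](C)[CH2:4]1`. Two bonds form, C1-C4 and O7-C6. C4-C6 drops to a single bond, as do C1-C9 and C8-O7, and C9-C8 rises to a double bond. The ethoxy group stays on C6, and the methyl group stays on C1. The transition state here is the endo one.

As drawn, from left to right, this step is a hetero-Diels-Alder reaction of a heterodiene with an alkene.

Your question opens up several others. Which kind of energy do we count in? Where does the count begin? How far apart do the answers lie?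

Let us fix a setting before any number: the setting, unless another is named: electronic energy, ωB97M-V/def2-TZVP//B3LYP-D3(BJ)/def2-SVP, the gas phase, with a barrier measured from the separated molecules. In that setting the calculation gives a 20.0 kcal/mol barrier above the separated molecules, in electronic energy at ωB97M-V/def2-TZVP//B3LYP-D3(BJ)/def2-SVP in the gas phase.

Now walk through the kinds of energy, keeping the same start. Zero-point energy comes in next, and the count stands at a 21.9 kcal/mol barrier above the separated molecules, in electronic energy with zero-point energy at ωB97M-V/def2-TZVP//B3LYP-D3(BJ)/def2-SVP in the gas phase.

The enthalpy of activation is the heat taken up at constant pressure in going from the starting point to the saddle point. This quantity appears as a 21.0 kcal/mol barrier above the separated molecules, in enthalpy at ωB97M-V/def2-TZVP//B3LYP-D3(BJ)/def2-SVP in the gas phase.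

Free energy brings us to a 35.2 kcal/mol barrier above the separated molecules, in free energy (harmonic, 1 atm) at ωB97M-V/def2-TZVP//B3LYP-D3(BJ)/def2-SVP in the gas phase. A separate treatment of the low modes gives a 35.6 kcal/mol barrier above the separated molecules, in free energy (low modes after Grimme, 1 atm) at ωB97M-V/def2-TZVP//B3LYP-D3(BJ)/def2-SVP in the gas phase.

The standard state is the last choice of this kind. With harmonic modes we have a 33.3 kcal/mol barrier above the separated molecules, in free energy (harmonic, 1 M) at ωB97M-V/def2-TZVP//B3LYP-D3(BJ)/def2-SVP in the gas phase. With the low modes treated separately we have a 33.7 kcal/mol barrier above the separated molecules, in free energy (low modes after Grimme, 1 M) at ωB97M-V/def2-TZVP//B3LYP-D3(BJ)/def2-SVP in the gas phase.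

Next comes the starting point. The two molecules can meet in a complex, and that minimum at the reactant end of the path is a zero of its own. Counted from there, the saddle point has a 22.5 kcal/mol barrier above the complex of the two partners, in electronic energy at ωB97M-V/def2-TZVP//B3LYP-D3(BJ)/def2-SVP in the gas phase. The free energy count from that complex shows a 27.7 kcal/mol barrier above the complex of the two partners, in free energy (harmonic, 1 atm) at ωB97M-V/def2-TZVP//B3LYP-D3(BJ)/def2-SVP in the gas phase.

How far apart do the two zeros lie? Counted from the complex of the two partners the barrier in electronic energy at B3LYP-D3(BJ)/def2-SVP in the gas phase is 4.2 kcal/mol higher than counted from the separated molecules. One caution: in a basis of this size each partner borrows the other's basis functions once the two are close, which lowers the complex and the transition state by a few kcal/mol against the separated molecules (basis-set superposition).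

Where does the step lead? One calculation gives a reaction energy that comes to -27.1 kcal/mol between the minima at the two ends of the path, in electronic energy at B3LYP-D3(BJ)/def2-SVP in the gas phase. Another gives a reaction energy that comes to -30.4 kcal/mol between the minima at the two ends of the path, in electronic energy at ωB97M-V/def2-TZVP//B3LYP-D3(BJ)/def2-SVP in the gas phase.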